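`C=[C:9]=[N:6][C:8](C)(N)[O:3]C`

Let us start with the bonds. C9-O3 forms and C8-O3 breaks: the methoxy oxygen O3 leaves C8 and ends up on C9. We write the reactant as `C=[C:9]=[N:6][C:8](C)(N)[O:3]C` and the product as `C=[C:9](/[N:6]=[C:8](\C)N)[O:3]C`. In the reactant, N6 stands between the two carbons: it is doubly bonded to C9, which also carries a terminal methylene group through a second double bond, and singly bonded to C8, which holds a methyl group, an amino group and the methoxy group. In the product the drawing has changed round. C9-N6 drops to a single bond, and C8-N6 rises to a double bond. C9 keeps its methylene group and now bears O3, while C8 keeps its methyl and amino groups.

Now we trace the atoms that take part: O3, C8, N6, C9. At the saddle point these reacting atoms form a ring of four atoms, with O3 passing from one carbon to the other across N6.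

What do we want to know? How high is the climb to that saddle point? How far does the number move when the level of theory changes, while the structures stay as they were optimised? And what does the step give back at its end?

Before any number goes on the board we fix the convention: barriers are counted from the minimum at the reactant end of the path; unless something else is named they are given in electronic energy, in the gas phase, at B3LYP-D3(BJ)/def2-SVP.

For the climb, the calculation gives a 34.2 kcal/mol barrier in electronic energy above the minimum at the reactant end of the path at B3LYP-D3(BJ)/def2-SVP in the gas phase. For the whole step it gives a -21.9 kcal/mol reaction energy in electronic energy between the minima at the two ends of the path at B3LYP-D3(BJ)/def2-SVP in the gas phase.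

We keep those structures and go to the neighbouring level, where the calculation gives a 34.6 kcal/mol barrier in electronic energy above the minimum at the reactant end of the path at B3LYP/def2-SVP//B3LYP-D3(BJ)/def2-SVP in the gas phase. As for the shift, set against B3LYP-D3(BJ)/def2-SVP, B3LYP/def2-SVP//B3LYP-D3(BJ)/def2-SVP moves the barrier, counted from the minimum at the reactant end of the path, by 0.4 kcal/mol, which counts as about the same, both in electronic energy in the gas phase. The step's energy balance there comes out as a -22.4 kcal/mol reaction energy in electronic energy between the minima at the two ends of the path at B3LYP/def2-SVP//B3LYP-D3(BJ)/def2-SVP in the gas phase.

Then comes the third level on our board, for which the calculation gives a 36.8 kcal/mol barrier in electronic energy above the minimum at the reactant end of the path at ωB97M-V/def2-TZVP//B3LYP-D3(BJ)/def2-SVP in the gas phase. The energy balance of the step there is a -19.0 kcal/mol reaction energy in electronic energy between the minima at the two ends of the path at ωB97M-V/def2-TZVP//B3LYP-D3(BJ)/def2-SVP in the gas phase. As for the barrier's shift, set against B3LYP-D3(BJ)/def2-SVP, ωB97M-V/def2-TZVP//B3LYP-D3(BJ)/def2-SVP raises the barrier, counted from the minimum at the reactant end of the path, by 2.6 kcal/mol, both in electronic energy in the gas phase.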